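`C/[N+:4]([CH2-:1])=[CH:5]\c1ccc(F)cc1.Br[C:6]#[CH:2]>>C[N:4]1[CH2:1][C:6](Br)=[CH:2][C@@H:5]1c1ccc(F)cc1`

`C/[N+:4]([CH2-:1])=[CH:5]\[C:9](C)=O.Br[C:6]#[CH:2]>>C[N:4]1[CH2:1][C:6](Br)=[CH:2][C@@H:5]1[C:9](C)=O`

The pair shown is made of two reactions of a single class: from left to right as drawn, a 1,3-dipolar cycloaddition of an azomethine ylide to an alkyne each time.

One change between the two structures: the group on C5, a 4-fluorophenyl ring in the 4-fluorophenyl member and an acetyl group, attached through its carbonyl carbon C9, in the acetyl member. Left-hand side, each member: two molecules. One is the ylide, with a methyl group and a formal positive charge on N4, a formal negative charge on the methylene end C1, and a double bond between N4 and C5; C5 also holds one hydrogen. The other is bromoacetylene, with bromine on C6, hydrogen on C2, and a triple bond between those two carbons. Right-hand side, each member: one molecule, with a ring of five atoms running N4, C1, C6, C2, C5. Two new bonds form, C5-C2 and C1-C6, the same two in both members. Nothing is cut outright: C5-N4 drops to a single bond, C2-C6 drops to a double bond, and the formal charges on N4 and C1 are gone. The changed group stands directly on C5, an atom whose bonds change: on the left at the end of the double bond to N4, on the right on the ring carbon between N4 and C2.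

The four reaction energies are computed at B3LYP-D3(BJ)/def2-SVP for the gas phase; neither kind of energy has structures of its own: structures and harmonic frequencies are those of B3LYP-D3(BJ)/def2-SVP; one definition serves both members: right-hand side less left-hand side, taken between the separate, relaxed molecules of the two sides; lower means more negative or less positive, and a lower member is named only where the two differ by more than 1.0 kcal/mol; the conditions behind a free energy are an ideal gas at 1 atm for each molecule, and 298.15 K; both reactions join two molecules into one; the entropy lost with the free motion of two molecules enters only the free energy, with a plus sign.

In electronic energy, -91.3 kcal/mol is computed as the reaction energy of the 4-fluorophenyl member, -77.5 kcal/mol as that of the acetyl member: the 4-fluorophenyl member is lower in reaction energy by 13.8 kcal/mol.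

In free energy the reaction energy of the 4-fluorophenyl member is -75.1 kcal/mol and that of the acetyl member -62.1 kcal/mol; the difference comes to 13.0 kcal/mol, and the lower value belongs to the 4-fluorophenyl member.

Subtracting the 4-fluorophenyl member's reaction energy from the acetyl member's gives the energy of a formal exchange: the acetyl member's reaction forwards, the 4-fluorophenyl member's backwards.

The step from electronic energy to free energy changes the reaction energy of the 4-fluorophenyl member by +16.2 kcal/mol and that of the acetyl member by +15.4 kcal/mol; the difference between the two changes by 0.8 kcal/mol, from +13.8 kcal/mol to +13.0 kcal/mol.

Within the class (545 counted pairs from 374 reactions), the median sizes are 17.7 kcal/mol for the shift of a reaction energy and 0.7 kcal/mol for the change of a difference; in eight pairs out of ten the change stays at 1.6 kcal/mol or less; a lower member can be named in electronic energy in 468 pairs: in free energy the same member is lower in 429, the other in none, and the call is too close in 39; this pair is part of that count.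

For one more pair from the class, the difference in electronic energy is kept as the estimate in free energy, with 1.6 kcal/mol either way covering eight cases out of ten; the lower member stays the lower in 429 of 468 pairs that can be ranked; the 0.7 kcal/mol of a difference compares with 17.7 kcal/mol for a reaction energy on its own: at least double; what is measured is the change of the kind of energy, not the error of the harmonic treatment.

For this pair the rule is off by 0.8 kcal/mol, a miss within the 1.6 kcal/mol that covers eight pairs in ten; the 4-fluorophenyl member stays the lower member, in electronic energy and in free energy.

How often such an estimate holds was counted on some computed cases of the class; for further cases it may hold less often.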